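Let us put the step on the board: `C[Si](C)(C)/[CH:7]=[CH:10]/[CH:6]=[CH:8]\[CH:11]=[C:3](\Cl)[CH3:1]>>C[Si](C)(C)[CH2:7]/[CH:10]=[CH:6]\[CH:8]=[CH:11]/[C:3](Cl)=[CH2:1]`. The forecaster thought straight away of one concerted event running along the whole conjugated chain. As drawn, from left to right, this step is a [1,7]-sigmatropic hydrogen shift.

Let us walk along that chain with the marker. C1 is a methyl carbon, and it is joined to C3, which bears the chlorine. From C3 the backbone runs through C11, C8, C6 and C10 to C7, which bears the trimethylsilyl group. H1 sits on C1 on the left and on C7 on the right. The bond H1-C1 breaks and H1-C7 forms. The double bonds C3-C11, C8-C6 and C10-C7 each drop to a single bond. C1-C3, C11-C8 and C6-C10 each rise to a double bond.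

What must the chain do to pass a hydrogen from end to end? The forecaster reasoned that the chain would have to coil into a helix. It reasoned that the hydrogen would leave one face of the carbon framework at C1 and arrive on the opposite face at C7. The forecaster judged that the internal double-bond geometries of the reactant would let the chain close into such a loop. The forecaster judged that the chlorine on C3 would have little effect. The forecaster expected the silyl group on C7 to take a little off the barrier. The hydrogen should stand roughly midway between C1 and C7 and marginally closer to C1. The forecaster concluded that the transition state would be central.

Now we turn to the optimised structure and take the two bonds to H1 one at a time. On the carbon that gives up the hydrogen, we compare H1-C1 at 1.10 Å at the reactant end of the path with H1-C1 at 1.40 Å at the transition state. The forecast of 1.40 Å for H1-C1 came out exactly right, which counts as a hit. On the receiving carbon we set H1-C7 at 1.10 Å at the product end of the path beside H1-C7 at 1.35 Å at the transition state. The forecast of 1.43 Å for H1-C7 came out 0.08 Å too long, which counts as a hit. Reading the two distances at the saddle point side by side, H1-C7 at the transition state, 1.35 Å, is shorter than H1-C1, 1.40 Å.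

Next come the bond orders. Charges are IAO charges and bond orders are Wiberg bond orders in the IAO basis, at B3LYP-D3(BJ)/def2-SVP. How far has each bond travelled at the saddle point? We write down H1-C7 with a bond order of 0.48 at the transition state and H1-C1 with a bond order of 0.42. Along the backbone, the three bonds that end as double bonds carry C1-C3 with a bond order of 1.38, C11-C8 with a bond order of 1.45 and C6-C10 with a bond order of 1.48. The three that end as single bonds carry C3-C11 with a bond order of 1.39, C8-C6 with a bond order of 1.39 and C10-C7 with a bond order of 1.33. In terms of progress, H1-C7 stands at 50% of its change in bond order, and H1-C1 stands at 55% of its change in bond order. The two forming and breaking bonds have made 52% of their change in bond order on average. H1-C1 and H1-C7 are about equally far along at the transition state. Over its whole length, the path runs in one stage. Concerning the look of the saddle point, the blind forecast that the transition state would be central holds: this is a central transition state.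

That leaves the energy of the step. The level is ωB97M-V/def2-TZVP//B3LYP-D3(BJ)/def2-SVP in the gas phase and the energies are given in electronic energy, unless something else is named; a barrier is counted from the reactant at its lowest located minimum. Across the whole step we write down a reaction energy of 5.0 kcal/mol in electronic energy between the separate, relaxed molecules of the two sides at ωB97M-V/def2-TZVP//B3LYP-D3(BJ)/def2-SVP in the gas phase. For the climb itself the calculation gives a barrier in electronic energy above the reactant at its lowest located minimum at ωB97M-V/def2-TZVP//B3LYP-D3(BJ)/def2-SVP in the gas phase that comes to 29.1 kcal/mol. The blind forecast of 24.0 kcal/mol for the barrier in electronic energy above the reactant at its lowest located minimum at ωB97M-V/def2-TZVP//B3LYP-D3(BJ)/def2-SVP in the gas phase came out 5.1 kcal/mol too low.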